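How high is the barrier for this palladium step? Here it is, from start to end: `[Pd+:4]<-1([CH2:2][CH2:6]c2ccc(cc2)-n2[nH]c(c(c2=O)C(c2ccc(cc2)Cl)=O)C)<-[P:5](c2ccccc2)(c2ccccc2)CCC[P:1]1(c1ccccc1)c1ccccc1>>[PdH+:4]<-1<-2(<-[CH:6](=[CH2:2]1)c1ccc(-n3c(=O)c(C(c4ccc(cc4)Cl)=O)c([nH]3)C)cc1)<-[P:5](CCC[P:1]2(c1ccccc1)c1ccccc1)(c1ccccc1)c1ccccc1` The step is the loss of a beta hydrogen from a cationic palladium alkyl to the metal. In the starting complex Pd4 carries bis(diphenylphosphino)propane. The structures and energies were produced by OrbMol v2 (a neural network potential). Reading the drawing, C2 is bonded to Pd4 and to C6, and C6 carries H6 and a benzene ring. Para to C6 on that ring sits a nitrogen of a pyrazolone ring, which bears a methyl group and a chlorobenzoyl group, and this tail is the same at both ends of the step. Phenyl groups fill the remaining places on P1 and P5. As drawn, Pd4-H6 forms, and C6-H6 breaks; C6 joins Pd4 as part of the bound alkene.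

The drawing leaves two questions open. Does the metal already touch C6 and H6 before the step begins? At the start H6 and C6 are held by Pd4 in an agostic contact that is not drawn. What lies opposite what on Pd4 at each end? On Pd4, C2 lies opposite P1 at the start and the former H6 opposite P5 at the end; rearranged forms were not examined.

Now the shape, beginning with the moving hydrogen. C6-H6 is 1.19 Å in the first minimum and 1.68 Å at the transition state. Pd4-H6 runs from 1.60 Å at the saddle point to 1.56 Å in the second minimum. In the first minimum Pd4-C6 is 2.34 Å, at the saddle point 2.29 Å. The chain on the metal comes next. Pd4-C2 goes from 2.03 Å in the first minimum to 2.14 Å at the transition state and to 2.32 Å in the second minimum. C2-C6 goes from 1.50 Å through 1.41 Å at the saddle to 1.36 Å. The phosphorus arms finish the picture. Pd4-P5 is 2.25 Å in the first minimum, 2.32 Å at the saddle point and 2.38 Å in the second minimum, and in the first minimum Pd4-P1 is 2.35 Å, at the saddle point 2.29 Å, in the second minimum 2.25 Å.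

Then the energies, and first where they come from. OrbMol v2 imitates ωB97M-V/def2-TZVPD, and a small network taught at that level on similar steps corrected its electronic energies. The whole is a cation with one charge, treated without a counterion. Gas-phase electronic energy is meant, counted from the starting minimum, if nothing else is said. The path crosses a saddle point 4.7 kcal/mol above the start in electronic energy, and the full accounting gives an activation barrier of 4.3 kcal/mol in free energy (298 K, one atmosphere, low modes treated after Grimme). The barrier is that of one initial conformer. The second minimum sits 1.3 kcal/mol above the first in electronic energy, and in free energy at 298 K the end lies at 2.2 kcal/mol against the start. The thermal terms were taken from the uncorrected potential. Zero-point energy is left out of the electronic energies, while a hydrogen moves in this step. Just this step of the cycle was computed.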